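The bonds first: on the board we have `CC[C:9]#[N+:3][N-:8]C.C[C:1](C1CC1)=[CH2:7]>>CC[C:9]1=[N:3][N:8](C)[CH2:7][C@@:1]1(C)C1CC1`, and two bonds have to form in it, C9-C1 and N8-C7. None has to break outright. C1-C7 drops to a single bond, and C9-N3 is drawn triple on the left and double on the right.

Let us read off what joins what. C9 carries an ethyl group and N8 a methyl group. C7 is a methylene end, and C1 bears a methyl group and a cyclopropyl ring. On the left, N3 has a formal plus and N8 a formal minus; the product on the right has no formal charges. C9, N3, N8, C7 and C1 make up a ring of five atoms in the product.

The step drawn here, read from left to right, is a 1,3-dipolar cycloaddition of a nitrile imine to an alkene.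

The saddle point and the minima on both sides are optimised at B3LYP-D3(BJ)/def2-SVP, and each other level we write up is a single point on those geometries. How high is the barrier at each of these levels? How far apart do the numbers lie from one level to another?

Unless the sentence names something else, read every energy as electronic energy at B3LYP-D3(BJ)/def2-SVP in the gas phase and every barrier as measured from the separated molecules. We start where the geometries were found, and the calculation gives a barrier of 4.7 kcal/mol at B3LYP-D3(BJ)/def2-SVP in the gas phase, in electronic energy, above the separated molecules. The next line on the board carries a barrier of 12.7 kcal/mol at B3LYP/6-31G(d)//B3LYP-D3(BJ)/def2-SVP in the gas phase, in electronic energy, above the separated molecules. Beneath it we write a barrier of 8.0 kcal/mol at M06-2X/6-311+G(d,p)//B3LYP-D3(BJ)/def2-SVP in the gas phase, in electronic energy, above the separated molecules. Then comes a barrier of 8.4 kcal/mol at ωB97M-V/def2-TZVP//B3LYP-D3(BJ)/def2-SVP in the gas phase, in electronic energy, above the separated molecules. The list closes with a barrier of 10.0 kcal/mol at ωB97X-D/def2-TZVP//B3LYP-D3(BJ)/def2-SVP in the gas phase, in electronic energy, above the separated molecules.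

Now the two ends of the step: what lies between the reactants and the product? We open this column with a -63.3 kcal/mol reaction energy at B3LYP-D3(BJ)/def2-SVP in the gas phase, in electronic energy, between the separate, relaxed molecules of the two sides. Next to it stands a -53.9 kcal/mol reaction energy at B3LYP/6-31G(d)//B3LYP-D3(BJ)/def2-SVP in the gas phase, in electronic energy, between the separate, relaxed molecules of the two sides. The third entry is a -68.6 kcal/mol reaction energy at M06-2X/6-311+G(d,p)//B3LYP-D3(BJ)/def2-SVP in the gas phase, in electronic energy, between the separate, relaxed molecules of the two sides. Then we have a -69.4 kcal/mol reaction energy at ωB97M-V/def2-TZVP//B3LYP-D3(BJ)/def2-SVP in the gas phase, in electronic energy, between the separate, relaxed molecules of the two sides. The column ends with a -66.3 kcal/mol reaction energy at ωB97X-D/def2-TZVP//B3LYP-D3(BJ)/def2-SVP in the gas phase, in electronic energy, between the separate, relaxed molecules of the two sides.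

Back to the saddle point, and to each barrier set against the one at the level of the geometries. We keep the same order of levels. From B3LYP-D3(BJ)/def2-SVP to B3LYP/6-31G(d)//B3LYP-D3(BJ)/def2-SVP the barrier, counted from the separated molecules, rises by 8.0 kcal/mol; both barriers are in electronic energy in the gas phase. On the next line, from B3LYP-D3(BJ)/def2-SVP to M06-2X/6-311+G(d,p)//B3LYP-D3(BJ)/def2-SVP the barrier, counted from the separated molecules, rises by 3.3 kcal/mol; both barriers are in electronic energy in the gas phase. Then, from B3LYP-D3(BJ)/def2-SVP to ωB97M-V/def2-TZVP//B3LYP-D3(BJ)/def2-SVP the barrier, counted from the separated molecules, rises by 3.7 kcal/mol; both barriers are in electronic energy in the gas phase. Finally, from B3LYP-D3(BJ)/def2-SVP to ωB97X-D/def2-TZVP//B3LYP-D3(BJ)/def2-SVP the barrier, counted from the separated molecules, rises by 5.3 kcal/mol; both barriers are in electronic energy in the gas phase.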